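The bonds to be made and broken in `C1[C@H]([C@@H]1C(=O)NC1=C([C:4]([O-:5])=O)CCCC1)c1ccc2c(cccc2)c1.[CH3:8][Cl:9]>>c1(ccc2ccccc2c1)[C@@H]1C[C@H]1C(=O)NC1CCCCC=1[C:4](=O)[O:5][CH3:8].[Cl-:9]` are O5-C8, which forms, and C8-Cl9, which breaks. The change drawn is a displacement of halide from an alkyl halide by a carboxylate. O5 of the substrate is a carboxylate oxygen, bonded to C4. C4 stands on one carbon of the double bond in a six-membered ring, and the other carbon of that double bond carries the amide nitrogen. The acyl group on this nitrogen bears a cyclopropane ring with a naphthyl substituent. C8 of the chloromethane carries three hydrogens and Cl9. In the product O5 is an ester oxygen, singly bonded to both C4 and C8, and Cl9 is a chloride ion. The formal negative charge sits on O5 in the reactant and on Cl9 in the product.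

How close are O5 and C8 in the transition structure, and how long is C8-Cl9 there? For comparison, the chloromethane on the reactant side has C8-Cl9 of length 1.81 Å at the start of the path, and the ester on the product side has O5-C8 measuring 1.46 Å at the end of the path. The saddle point itself shows 1.98 Å for O5-C8 and 2.28 Å for C8-Cl9 in the transition structure. How much bond character do these two contacts carry? Here Wiberg bond orders and charges come from GFN2-xTB. The transition state has an O5-C8 bond order of 0.37 in the transition state and a C8-Cl9 bond order of 0.49. The carboxylate's own link between these atoms appears as a C4-O5 bond order of 1.40. Which partner gives electrons? The substrate has given up charge at the saddle point, and the chloromethane has taken up charge at the saddle point.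

How high is the barrier, and where do the products lie? Behind structures and energies stands the neural network potential OrbMol v2. Here values are gas-phase free energy (298 K, 1 atm, Grimme's treatment of low modes), counted from the isolated molecules, unless noted. The computation yields a 19.2 kcal/mol barrier. For the step as a whole, the computed value is a reaction energy of 7.2 kcal/mol, between the isolated, relaxed molecules of the two sides. The path was followed from a single starting conformer. The potential was built to copy ωB97M-V in def2-TZVPD. The uphill reaction energy belongs to the gas phase, where nothing solvates the small halide ion; in a polar solvent such an alkylation as a rule runs downhill.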